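When `c1ccc([N-:4][N+:3]#[CH:6])cc1` meets `Br[C:8]#[CH:2]`, which of the two possible ring closures has the lower barrier?

Both paths start from these same two molecules, and they differ only in which atoms pair up. In the phenyl-bearing molecule, the phenyl group is bonded to N4, which carries a formal negative charge. N3 carries a formal positive charge and is triply bonded to C6, which bears one hydrogen. In the other molecule, a triple bond joins C2, which bears hydrogen, to C8, which bears bromine. The open ends of the phenyl-bearing molecule are N4 and C6, and each of them can bond to either carbon of the partner. That gives the fork.

On the substituted carbon at nitrogen path, `c1ccc([N-:4][N+:3]#[CH:6])cc1.Br[C:8]#[CH:2]>>Br[c:8]1[n:4](-c2ccccc2)[n:3][cH:6][cH:2]1`, C6-C2 forms and N4-C8 forms. The bromine-bearing carbon ends up bonded to the nitrogen that carries the phenyl group, as in `Brc1ccnn1-c1ccccc1`. On the substituted carbon at carbon path, `c1ccc([N-:4][N+:3]#[CH:6])cc1.Br[C:8]#[CH:2]>>Br[c:8]1[cH:6][n:3][n:4](-c2ccccc2)[cH:2]1`, C6-C8 forms and N4-C2 forms. The bromine-bearing carbon now ends up between C6 and C2, as in `Brc1cnn(-c2ccccc2)c1`. Each path forms two new bonds, and each product is a five-membered ring.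

Throughout this answer, by bond order is meant the Wiberg bond order in the IAO basis, by charge the IAO charge, at B3LYP-D3(BJ)/def2-SVP. Three questions are open. How far have the new bonds come at each transition state? What barrier does each path have? What sets the two transition states apart?

The reacting atoms form a ring of five atoms at the transition state of each path. Of the two new bonds on the substituted carbon at nitrogen path, C6-C2 has made 17% of its change in bond order at the transition state of the substituted carbon at nitrogen path, and N4-C8 has made 12% of its change in bond order. Turning to the substituted carbon at carbon path, C6-C8 has made 17% of its change in bond order at the transition state of the substituted carbon at carbon path, and N4-C2 has made 13% of its change in bond order.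

Now the barriers. The level is ωB97M-V/def2-TZVP//B3LYP-D3(BJ)/def2-SVP in the gas phase, the energies are given in electronic energy and a barrier is counted from the separated molecules, unless something else is named. For the two transition states, the barrier in electronic energy above the separated molecules at ωB97M-V/def2-TZVP//B3LYP-D3(BJ)/def2-SVP in the gas phase on the substituted carbon at carbon path, 8.8 kcal/mol, and that on the substituted carbon at nitrogen path, 8.5 kcal/mol, are about the same. Expressed as a gap, the barrier in electronic energy above the separated molecules at ωB97M-V/def2-TZVP//B3LYP-D3(BJ)/def2-SVP in the gas phase of the substituted carbon at nitrogen path and that of the substituted carbon at carbon path lie 0.3 kcal/mol apart, which counts as about the same. For the question asked at the start, the substituted carbon at nitrogen path and the substituted carbon at carbon path lie too close to name a winner.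

What, then, sets the transition states apart? Begin with the two atoms of the phenyl-bearing molecule that take up the new bonds: the two paths are about the same in the charge on C6 and the charge on N4, all at the transition state. On the two carbons of the partner, the calculation has C2 with a charge of -0.23 e at the transition state of the substituted carbon at nitrogen path and C8 with a charge of -0.18 e. The same two atoms on the other path appear as C2 with a charge of -0.21 e at the transition state of the substituted carbon at carbon path and C8 with a charge of -0.18 e.

On the balance between the new bonds, at the transition state of the substituted carbon at carbon path, C6-C8 and N4-C2 are about equally far along. Where do the transition states stand along the paths? The transition state is early in both paths.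

The two products differ as drawn in the place of the bromine on the ring. For the two sides of each reaction, the reaction energy in electronic energy between the separate, relaxed molecules of the two sides at ωB97M-V/def2-TZVP//B3LYP-D3(BJ)/def2-SVP in the gas phase on the substituted carbon at nitrogen path, -113.0 kcal/mol, is higher than that on the substituted carbon at carbon path, -114.9 kcal/mol. For the pair of barriers a second time, the barrier in electronic energy above the separated molecules at B3LYP-D3(BJ)/def2-SVP in the gas phase on the substituted carbon at carbon path, 5.7 kcal/mol, and that on the substituted carbon at nitrogen path, 4.9 kcal/mol, are about the same.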